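`O[CH2:3][OH:8].C[C:2](C)=[CH:6]N`

Let us take stock of the bonds, because you cannot follow a path until you know what has to happen on it. H3-C6 forms and H8-C2 forms. C3-H3 breaks and O8-H8 breaks. Those are the four changes that involve hydrogen, and you can read them off the labelled reaction `O[CH2:3][OH:8].C[C:2](C)=[CH:6]N>>O[CH:3]=[O:8].C[CH:2](C)[CH2:6]N`.

Who are the two molecules? One is `O[CH2:3][OH:8]`, a carbon atom C3 that carries two hydroxyl groups and the hydrogen H3; one of those hydroxyl groups is O8 with H8 on it. The other is `C[C:2](C)=[CH:6]N`, in which C2 bears two methyl groups and C6 bears the amino group, with a double bond drawn between the two carbons. Two hydrogens leave the one molecule and arrive on the other. What remains behind is `[O:8]=[CH:3]O`, where C3-O8 rises to a double bond. What has been made is `C[CH:2](C)[CH2:6]N`, where C2-C6 drops to a single bond.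

Now count the atoms that take part: C3, H3, C6, C2, H8, O8. At the transition state the reacting atoms form a ring of six atoms.

You now have three questions to carry along. Where on the path does the transition state lie? How high is it? And do the two hydrogens travel in company, or does one set off while the other waits?

Two conventions are needed so that the values mean something. On the bookkeeping of electrons, charges are IAO charges and bond orders are Wiberg bond orders in the IAO basis. On the energies, the level is B3LYP-D3(BJ)/def2-SVP in the gas phase and the energies are given in electronic energy, unless something else is named; a barrier is counted from the complex of the two partners.

Start near the reactant end and look at each hydrogen in turn, asking what still holds it and what is reaching for it. In the computed path, 27% into the stretch of the path in which the bonds change, the electronic energy at B3LYP-D3(BJ)/def2-SVP in the gas phase stands at 27.2 kcal/mol above the complex of the two partners; H3-C6 is 1.78 Å long (bond order 0.11), H8-C2 is 1.48 Å long (0.29), C3-H3 is 1.13 Å long (0.83), O8-H8 is 1.14 Å long (0.58). Set the pair of values for H8 beside the pair for H3 and draw the contrast for yourself.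

Where is the top? The calculation finds that the transition state lies at 39% of the stretch of the path in which the bonds change. Is that a reactant-like or a product-like place? Judged by how far the bond changes have come, the transition state is central. How high is it? The climb along this path comes out as a barrier of 33.6 kcal/mol in electronic energy above the complex of the two partners at B3LYP-D3(BJ)/def2-SVP in the gas phase. A single-point energy on the same geometry gives a barrier of 40.5 kcal/mol in electronic energy above the complex of the two partners at ωB97M-V/def2-TZVP//B3LYP-D3(BJ)/def2-SVP in the gas phase.

What of the sequence? For the hydrogen on oxygen, O8-H8 is half changed at 33% of the stretch of the path in which the bonds change. For the hydrogen on carbon, C3-H3 is half changed at 50% of that stretch. As for these two breaking bonds, along the path C3-H3 lags behind O8-H8. Does that mean an intermediate somewhere between the two transfers? The path runs in one stage.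

Finally go toward the product end and ask the same thing of each hydrogen as you did at the start: what holds it now, and what has let it go? There, 74% into the stretch of the path in which the bonds change, the electronic energy at B3LYP-D3(BJ)/def2-SVP in the gas phase stands at 10.4 kcal/mol above the complex of the two partners; H3-C6 is 1.12 Å long (bond order 0.84), H8-C2 is 1.10 Å long (0.84), C3-H3 is 1.72 Å long (0.10), O8-H8 is 1.65 Å long (0.08).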